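I start with what is drawn. The nitrile oxide `C=C[C:3]#[N+:5][O-:4]` carries a vinyl group on C3. The alkyne `CC[C:7]#[C:1]C(=O)OC` carries an ethyl group on C7 and a methyl ester group on C1. C3-C7 forms and O4-C1 forms. The product `C=Cc1noc(C(=O)OC)c1CC` holds a ring of five atoms.

Now the forecast from the structures alone. The forecaster reasoned that two pi bonds are traded for two sigma bonds with no bond broken outright, so the step should run strongly downhill. It reasoned that the vinyl group conjugates with the dipole and would push the barrier up slightly. The forecaster judged that the ester group polarizes the alkyne, so the oxygen end should pair with C1 and the carbon end with C7, but this reasoning is mistaken: the ester makes C7 the electrophilic carbon, so polarity alone would pair the nucleophilic oxygen with C7. An internal alkyne was expected to be somewhat more reluctant than a terminal one.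

I need an energy, so I fix the convention: unless something else is named, an energy here is an electronic energy at ωB97M-V/def2-TZVP on geometries from B3LYP-D3(BJ)/def2-SVP in the gas phase, and a barrier is counted from the separated molecules. For this saddle point I get a barrier in electronic energy above the separated molecules at ωB97M-V/def2-TZVP//B3LYP-D3(BJ)/def2-SVP in the gas phase that comes to 16.4 kcal/mol. On the height: the blind forecast of 13.0 kcal/mol for the barrier in electronic energy above the separated molecules at ωB97M-V/def2-TZVP//B3LYP-D3(BJ)/def2-SVP in the gas phase was 3.4 kcal/mol too low. Across the whole step stands a reaction energy of -83.8 kcal/mol in electronic energy between the separate, relaxed molecules of the two sides at ωB97M-V/def2-TZVP//B3LYP-D3(BJ)/def2-SVP in the gas phase. The blind forecast of -78.0 kcal/mol for the reaction energy in electronic energy between the separate, relaxed molecules of the two sides at ωB97M-V/def2-TZVP//B3LYP-D3(BJ)/def2-SVP in the gas phase was 5.8 kcal/mol too high.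

That is one barrier. I go on through the kinds of energy. With vibrations at rest included, going from electronic energy to electronic energy with zero-point energy at B3LYP-D3(BJ)/def2-SVP in the gas phase moves the barrier, counted from the separated molecules, by 0.7 kcal/mol, which counts as about the same. Next, going from electronic energy to enthalpy at B3LYP-D3(BJ)/def2-SVP in the gas phase moves the barrier, counted from the separated molecules, by 0.3 kcal/mol, which counts as about the same.

Then free energy. The free energy of activation is the difference in free energy between the transition state and the chosen starting point, and it is the quantity that enters a rate constant. Here going from electronic energy to free energy (harmonic, 1 atm) at B3LYP-D3(BJ)/def2-SVP in the gas phase raises the barrier, counted from the separated molecules, by 13.6 kcal/mol. I change the treatment of the low modes and the standard state, and the same saddle point shows a barrier in free energy (low modes after Grimme, 1 M) above the separated molecules at ωB97M-V/def2-TZVP//B3LYP-D3(BJ)/def2-SVP in the gas phase that comes to 28.7 kcal/mol.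

Now the starting point of the count. I move the zero, and the climb comes out as a barrier in electronic energy above the complex of the two partners at ωB97M-V/def2-TZVP//B3LYP-D3(BJ)/def2-SVP in the gas phase that comes to 21.1 kcal/mol. Staying with this zero, I find a barrier in free energy (low modes after Grimme, 1 M) above the complex of the two partners at ωB97M-V/def2-TZVP//B3LYP-D3(BJ)/def2-SVP in the gas phase that comes to 22.6 kcal/mol.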